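`O=C(C(F)(F)F)[C@H:9]1[CH:2]=[N:4][CH2:5]1`

How far along its path does the saddle point of this step lie, and where does that place it among the steps of its class?

Of the four reacting atoms, C9 is the only one that carries a group other than hydrogen. It bears a trifluoroacetyl group, whose carbonyl carbon stands directly on C9 and carries a trifluoromethyl group, along with one hydrogen, and C9 is drawn as a stereocentre. C2, next to C9, carries one hydrogen. N4 has no substituent and is bonded only to C2 and C5. C5 is a methylene group with two hydrogens. The reactant, with these labels, is `O=C(C(F)(F)F)[C@H:9]1[CH:2]=[N:4][CH2:5]1`. It is a four-membered ring of three carbons and one nitrogen, with a double bond in the ring between C2 and N4 and single bonds for C9-C2, N4-C5 and C9-C5. The product is `O=C(C(F)(F)F)/[CH:9]=[CH:2]\[N:4]=[CH2:5]`, an open chain with no ring, running from the trifluoroacetyl group through C9, C2 and N4 to C5.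

The step drawn here, read from left to right, is a four-electron ring opening of a 1-azetine.

Comparing the two structures atom by atom gives the account of the step. C9-C5 breaks, and this is the only bond between two atoms that is lost outright. No pair of atoms that was unbonded in the reactant is bonded in the product. The other three changes stay on the bonds that remain of the ring. C9-C2 rises to a double bond. N4-C5 rises to a double bond. C2-N4 drops to a single bond. As drawn, the two electrons of C9-C5 and the two of the double bond between C2 and N4 are the four electrons that change place. The trifluoroacetyl group stays bonded to C9, so the carbonyl group ends up attached directly to the new carbon-carbon double bond. C5 keeps both of its hydrogens and becomes the methylene end of the chain, doubly bonded to N4. C2 keeps its hydrogen and is the link between the carbon-carbon double bond and N4.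

A bond's progress is the share made of its change in Wiberg bond order from end to end of the path; the energies, electronic, in the gas phase, at B3LYP-D3(BJ)/def2-SVP, count from the minimum at the reactant end of the path. 27.8 kcal/mol is the barrier, -10.5 kcal/mol the reaction energy. The saddle point in numbers: C9-C5 2.15 Å (bond order 0.52). The 284 steps of its class, computed alike, have a median of 46% for how far the breaking bond has come at the saddle point, and eight of ten lie between 44% and 50%; here it is 47%: this step lies inside that span. Up to a reaction energy of -6.2 kcal/mol, their median, these steps make up the more downhill half, with saddle points at a median of 45%; the other half at 47%: in this class the bonds have come less far at the saddle points of the more downhill steps; this step is of the more downhill half. Taken class by class, 87 classes computed alike: the classes' saddle points lie at a median of 27% in the third with the most downhill median reaction energies (-107.9 kcal/mol to -31.5 kcal/mol), 39% in the middle third, 51% in the third at the uphill end (-9.5 kcal/mol to +39.7 kcal/mol); this step's class, at -6.2 kcal/mol, belongs to the last third; for related steps textbooks know this direction, the more downhill the earlier the saddle point, as the Hammond postulate. Within 4 points of the median of this step's class: there lie eight of ten or more of its steps, and so much a next step of the class has to allow for; less far the more downhill that next step is.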